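`N#CC[C:9](CC#N)=[C:8]=O.[CH:4]#[CH:5]`

What sits on and next to the reacting atoms? C9 bears two cyanomethyl groups: in each, a methylene carbon stands directly on C9, and a cyano group stands on that methylene carbon. C8 bears the oxygen and is otherwise bonded to C9 alone. C4 and C5 each bear one hydrogen, and neither carries any other group. The reaction as drawn is `N#CC[C:9](CC#N)=[C:8]=O.[CH:4]#[CH:5]>>N#CC[C:9]1(CC#N)[C:8](=O)[CH:4]=[CH:5]1`.

As drawn, from left to right, this step is a [2+2] cycloaddition of a ketene with an alkyne to a cyclobutenone.

Which molecule brings which atoms? `N#CC[C:9](=[C:8]=O)CC#N` brings C9 and C8, linked by a double bond, and C8 is double-bonded in turn to the oxygen. `[CH:4]#[CH:5]` brings C4 and C5, linked by a triple bond, and it holds no heavy atoms beyond these two carbons.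

Which bonds are new? Two bonds form between the partners. C9-C5 forms, joining the ketene carbon that bears the cyanomethyl groups to one alkyne carbon. C8-C4 forms, joining the ketene carbon that bears the oxygen to the other alkyne carbon. As drawn, the step breaks no bond outright.

What becomes of the bonds already there? C9-C8 drops to a single bond. C4-C5 drops to a double bond. The bond between C8 and the oxygen is a double bond on both sides of the reaction as drawn, and the cyanomethyl groups and the hydrogens keep their connections.

What does the product look like? `N#CC[C:9]1(CC#N)[CH:5]=[CH:4][C:8]1=O` holds a four-membered ring of carbon atoms. Its members in order are C9, C8, C4 and C5, and the new bond C9-C5 closes the circuit. C8 is a ring carbonyl carbon with C9 and C4 as its carbon neighbours. C4 and C5 are joined by the ring's double bond, and each bears its hydrogen. C9 has four carbon neighbours, C8, C5 and the two methylene carbons, and bears no hydrogen.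

Which groups lie next to the new bonds in that product? The two methylene carbons are bonded to C9, the atom shared by C9-C5 and C9-C8. C4 has the carbonyl carbon as a neighbour and bears hydrogen as its one substituent.

A bond's progress is the share made of its change in Wiberg bond order from end to end of the path; the energies, electronic, in the gas phase, at B3LYP-D3(BJ)/def2-SVP, count from the complex of the two partners. This step's barrier is 26.1 kcal/mol and its reaction energy -42.1 kcal/mol. The saddle point in numbers: C9-C5 2.68 Å (bond order 0.23) and C8-C4 1.68 Å (bond order 0.64).

The 39 steps of its class, computed alike, have a median of 42% for how far the two forming bonds have come at the saddle point, and eight of ten lie between 29% and 46%; here it is 43% on the mean: this step lies inside that span. Cut in two at their median reaction energy, -40.0 kcal/mol, these steps part so: the more downhill half has its saddle points at a median of 36%, the other half at 45%: in this class the bonds have come less far at the saddle points of the more downhill steps; this step is of the more downhill half. Beside two other classes computed alike, from the most downhill on, each with its median reaction energy and the median of how far the bonds have come at its saddle points: this step's class, 39 steps: -40.0 kcal/mol, 42%; a concerted [3,3] rearrangement of an O-allylic thiono compound to the S-allylic thiolo compound, 38 steps: -10.3 kcal/mol, 43%; a Diels-Alder reaction of an azine with an alkene, 221 steps: -6.9 kcal/mol, 42%. In 0 of every 100 steps of this step's class the bond that stands in C9-C5's place is further along at the saddle point than the one in C8-C4's, in 97 the other way round; in 3 the two are level or no call can be made; in this step C8-C4 is the further along. Within 13 points of the median of this step's class: there lie eight of ten or more of its steps, and so much a next step of the class has to allow for; less far the more downhill that next step is. At the more reliable ωB97M-V/def2-TZVP the median reaction energy for the Diels-Alder reaction of an azine with an alkene would be about -13 kcal/mol in place of -6.9 kcal/mol.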